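In the reactant `[CH:2]1=[C:9](C2CCCC2)[CH2:6]C[CH2:5]1`, a cyclopentene, the one substituent on the ring is a cyclopentyl group, and it stands on the alkene carbon C9, right next to the reacting carbon C6. The other reacting carbon, C5, is attached to the second alkene carbon, C2. The step as drawn is `C1CCC([C:9]2=[CH:2][CH2:5]C[CH2:6]2)C1>>C1CCC([C:9]2=[CH:6]C[CH:5]=[CH:2]2)C1.[H][H]`. As drawn, from left to right, this step is a loss of dihydrogen from a five-membered ring (a 1,4-elimination across the ring).

On the product side stand two molecules: a cyclopentadiene with a cyclopentyl substituent, `[CH:5]1=[CH:2][C:9](C2CCCC2)=[CH:6]C1`, and dihydrogen, `[H][H]`. Every atom on both sides is carbon or hydrogen, and the drawing has no formal charge. C5 and C6 are both methylene carbons in the reactant, each with two hydrogens, and each ends as an alkene carbon with one hydrogen. These two carbons are not bonded to each other: an unlabelled methylene carbon lies between them one way round the ring, and C2 and C9 lie between them the other way. H6-C6 breaks and C5-H5 breaks. The new bond is H6-H5, which joins one hydrogen from each reacting carbon. In the ring, C6-C9 rises to a double bond, C2-C5 rises to a double bond, and C9-C2 drops to a single bond.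

Everything here is at B3LYP-D3(BJ)/def2-SVP in the gas phase, the geometries and harmonic frequencies too; both reaction energies are taken between the separate, relaxed molecules of the two sides, the reactant side's energy being taken off the product side's; throughout this class one molecule becomes two; 298.15 K, every species an ideal gas at 1 atm. The correction of this step is -15.9 kcal/mol: its reaction energy is 32.7 kcal/mol in electronic energy and 16.8 kcal/mol in free energy. -8.8 kcal/mol is the entropy term by itself: splitting one molecule into two trades vibration for translation and rotation; the remaining -7.1 kcal/mol of the correction comes from zero-point energy and thermal enthalpy. For the 8,144 computed steps of whatever class in which one molecule becomes two, the largest with 24 non-hydrogen atoms, -15.1 kcal/mol is the median correction, and from -17.1 kcal/mol to -13.3 kcal/mol lie four in five; for a similar step of a class not counted here: take 15.1 kcal/mol off its electronic reaction energy; margin 2.0 kcal/mol. The margin is too narrow for some kinds of splitting, though, which take off about 18 kcal/mol. For the 210 steps counted in this class alone the correction has a median of -14.7 kcal/mol and spans -15.8 kcal/mol to -14.0 kcal/mol in four cases of five; this step's own correction lies under that range. With the class known, take 14.7 kcal/mol off a further step's electronic reaction energy to get the one in free energy, with a margin of 1.1 kcal/mol, that range's farthest reach from its median; the two margins come from how far the corrections scatter; the error of the level itself is in neither. On this step the coarser rule gives 17.6 kcal/mol against 16.8 kcal/mol computed: 0.8 kcal/mol apart, inside the coarser rule's margin of 2.0 kcal/mol. With the class's median instead, 32.7 kcal/mol less 14.7 kcal/mol makes 18.0 kcal/mol, 1.2 kcal/mol away from the computed 16.8 kcal/mol, outside the class's margin of 1.1 kcal/mol; the nearer estimate is the coarser one.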